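In `C[C:5]#[N+:2][C-:4](c1ccco1)[CH:1]=[CH2:9]>>C[C:5]1=[N:2][C:4](c2ccco2)=[CH:1][CH2:9]1` the one bond to be made joins C5 to C9, and no bond has to be broken outright: every other change is a change of bond order between atoms that stay joined. The step drawn here, read from left to right, is a 1,5-electrocyclisation of a C-vinyl nitrile ylide. The reactant `[CH2:9]=[CH:1][C-:4]([N+:2]#[C:5]C)c1ccco1` is a chain of five reacting atoms, running C5, N2, C4, C1, C9, and it carries two formal charges, a positive one on N2 and a negative one on C4, with no net charge on the molecule. C5 is triple-bonded to N2 and bears a methyl group as its other substituent. N2 is singly bonded to C4. C4 carries no hydrogen; besides N2 and C1 it bears a furan ring, attached through the ring carbon next to the furan oxygen. C1 bears one hydrogen and is double-bonded to C9, a methylene end with two hydrogens. C5 and C9 are therefore the two ends of the chain, and the new bond links them. As C5-C9 forms, C5-N2 drops to a double bond, C1-C9 drops to a single bond and C4-C1 rises to a double bond. No bond of the furan ring changes in the drawing. The product `C[C:5]1=[N:2][C:4](c2ccco2)=[CH:1][CH2:9]1` has no formal charges and contains a new five-membered ring of four carbons and one nitrogen, in which C5 now bears the methyl group, N2 and C9, while C9 is a ring methylene. Both barriers are electronic energies in the gas phase, counted from the reactant at its lowest located minimum, on geometries from B3LYP-D3(BJ)/def2-SVP. At B3LYP-D3(BJ)/def2-SVP this step's barrier is 11.6 kcal/mol, at ωB97M-V/def2-TZVP 9.0 kcal/mol: a move by -2.6 kcal/mol. The class's own record, 65 steps computed alike: a median move of -2.7 kcal/mol, eight of ten from -3.4 kcal/mol to -2.3 kcal/mol: this step lies inside that span. In eight of ten or more of these steps the class's median, added to the barrier at B3LYP-D3(BJ)/def2-SVP, gave the barrier at ωB97M-V/def2-TZVP to within 0.7 kcal/mol: on a next step of the class computed alike allow for that much. This step's own sum, 8.9 kcal/mol, misses its barrier at ωB97M-V/def2-TZVP by 0.1 kcal/mol: within the allowance; without the median added the miss is 2.6 kcal/mol; this step is one of the 65 steps counted.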